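Notes on one step, for later: `[CH2:2]=[O+:6][O-:4].c1csc([CH:9]=[CH2:5])c1>>c1csc([C@H:9]2[CH2:2][O:6][O:4][CH2:5]2)c1`. C9 carries the thiophene ring, joined through the ring carbon next to sulfur, and one hydrogen. C5, double-bonded to C9, is the bare methylene end of the vinyl group. C2 is a bare methylene as well, double-bonded to O6, which bears the formal plus charge. O4 sits on O6 and bears the formal minus charge.

As drawn, from left to right, this step is a 1,3-dipolar cycloaddition of a carbonyl oxide to an alkene. Partner A is `[CH2:2]=[O+:6][O-:4]`, which bears C2, O4 and O6, and partner B is `[CH2:5]=[CH:9]c1cccs1`, which bears C5 and C9.

Two bonds form: C2-C9 and O4-C5. C2-O6 drops to a single bond, and C9-C5 drops to a single bond. As drawn, the product is a five-membered ring with two adjacent oxygens and the thiophene ring as its substituent. Both formal charges are gone in the product.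

What would one guess from this alone? The forecaster mistook O4 for the electrophilic end of the dipole, which in a carbonyl oxide is the carbon, C2. It reasoned that C5 would be the nucleophilic end of the alkene, since the thiophene ring on C9 should push density toward it. On that reasoning, O4 should reach toward C5 first, and C2-C9 should stay long and only partly formed. The forecaster expected O4-C5 to be clearly advanced at the transition state and C2-C9 to be largely unformed. It concluded that O4-C5 would be the bond further along. The forecaster judged the barrier from two things: the high reactivity of carbonyl oxides and the cost of organising the two partners into a cyclic transition state.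

Now the saddle point. The charges are IAO charges and the bond orders are of Wiberg's kind, in the IAO basis, at B3LYP-D3(BJ)/def2-SVP. The calculation locates an endo transition state, and the optimised structure has 2.44 Å for C2-C9 and 2.31 Å for O4-C5 at the transition state. The forecast of 2.50 Å for C2-C9 came out 0.06 Å too long, which counts as a hit. Turning to the oxygen end, the forecast of 2.05 Å for O4-C5 came out 0.26 Å too short. For scale, the closed ring has C2-C9 at 1.55 Å at the product end of the path and O4-C5 at 1.42 Å.

How far has each bond come? The structure shows C2-C9 with a bond order of 0.21 at the transition state and O4-C5 with a bond order of 0.23. The two drawn double bonds appear as C2-O6 with a bond order of 1.43 and C9-C5 with a bond order of 1.63. Put as progress, C2-C9 has made 19% of its change in bond order, and O4-C5 has made 20% of its change in bond order. The blind forecast that O4-C5 would be further along than C2-C9 at the transition state does not hold: at the transition state, O4-C5 and C2-C9 are about equally far along. The saddle point is early.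

Which partner gives electrons at this point? Partner B has given up 0.04 e of charge at the transition state, and partner A has taken up 0.04 e of charge at the transition state. The frontier orbitals come next: the gap from the HOMO of partner B to the LUMO of partner A at B3LYP-D3(BJ)/def2-SVP, 3.4 eV, is smaller than the gap from the HOMO of partner A to the LUMO of partner B at B3LYP-D3(BJ)/def2-SVP, 5.4 eV.

Now the energies: what follows is free energy (low modes after Grimme, 1 atm) at ωB97M-V/def2-TZVP on geometries from B3LYP-D3(BJ)/def2-SVP in the gas phase wherever nothing else is named, with each barrier counted from the complex of the two partners. What does it cost to bend each partner into shape? The electronic distortion energy of partner B at B3LYP-D3(BJ)/def2-SVP in the gas phase, 2.1 kcal/mol, is smaller than that of partner A, 3.7 kcal/mol. Once bent, the two meet with an electronic interaction energy of -11.3 kcal/mol between the two distorted partners at the transition state at B3LYP-D3(BJ)/def2-SVP in the gas phase.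

How high is the climb? Here the calculation gives a barrier of 5.1 kcal/mol in free energy (low modes after Grimme, 1 atm) above the complex of the two partners at ωB97M-V/def2-TZVP//B3LYP-D3(BJ)/def2-SVP in the gas phase. The blind forecast of 9.0 kcal/mol for the barrier in free energy (low modes after Grimme, 1 atm) above the complex of the two partners at ωB97M-V/def2-TZVP//B3LYP-D3(BJ)/def2-SVP in the gas phase came out 3.9 kcal/mol too high. And where does the step end? The ring closes with a -55.9 kcal/mol reaction energy in free energy (low modes after Grimme, 1 atm) between the minima at the two ends of the path at ωB97M-V/def2-TZVP//B3LYP-D3(BJ)/def2-SVP in the gas phase.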